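How high is the barrier when the fluorophenyl ring hops from boron to palladium? Here is the step from our coupling: `[Pd+:6](<-[OH:1][B-:5]1([c:4]2ccc(F)cc2)OCCO1)([c:2]1c2c(n(cn2)C[C@@H]2[C@H](CO)CCC2)ncn1)<-[P:3](c1ccccc1)(c1ccccc1)c1ccccc1>>[Pd:6]([c:2]1c2ncn(c2ncn1)C[C@H]1CCC[C@H]1CO)(<-[OH:1][B:5]1OCCO1)([c:4]1ccc(cc1)F)<-[P:3](c1ccccc1)(c1ccccc1)c1ccccc1`. Structures and energies rest on a neural network potential, OrbMol v2. On Pd6 sit a purine ring through C2, the hydroxyl oxygen O1 and P3. P3 belongs to triphenylphosphine. On B5 sit O1, the fluorophenyl ring through C4, and the two oxygens of a five-membered ring. At the start C4 is bound to B5 and already reaches the fourth site on Pd6. What happens here is a transmetalation from a bound boronate. A ring nitrogen of the purine carries a methylene linked to a cyclopentane, which bears a hydroxymethyl group. Only this step of the coupling was computed, starting from the bound boronate.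

The forecaster took the four-coordinate boronate as the electron-rich partner and the cationic palladium as the acceptor, with O1 tethering the two and C4 already leaning on Pd6 in the site opposite P3. The forecaster reasoned that no ligand had to leave and no site had to open, so little reorganisation was needed. The forecaster pictured C4 shifting from boron to palladium through a four-membered ring of palladium, oxygen, boron and carbon, and judged the barrier modest, mostly the cost of stretching C4-B5 while the ring tightened. The forecaster also weighed the fluoro group, which mildly reduced the aryl's nucleophilicity, and the two ring oxygens, which stabilised the emerging three-coordinate boron. At the transition state the forecaster imagined palladium fairly product-like, with Pd6-C4 only slightly longer than a finished bond and C4-B5 stretched. The forecaster called the step clearly downhill, as the gas-phase charge separation between cationic palladium and anionic boron collapsed and a strong palladium-aryl bond formed. Against that gain the forecaster set the lost carbon-boron bond, the weak O1 donor opposite the strongly donating C2, and the crowding of the two aryl groups side by side.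

The zero is the starting minimum, with gas-phase electronic energy. The calculation gave a 9.7 kcal/mol barrier. The path began from a single starting conformer. The guess for the barrier, 9.0 kcal/mol, ended up 0.7 kcal/mol too low. The second minimum sits 2.5 kcal/mol below the first. That leaves 12.2 kcal/mol for the reverse step. The forecast of -15.0 kcal/mol for the end minus the start proved 12.5 kcal/mol too low.

The potential approximates ωB97M-V in def2-TZVPD. The bond Pd6-C4 is completed, and C4-B5 is lost. At the top C4 stands opposite P3, and O1 opposite C2. Pd6-C4 stands at 2.15 Å at the top, against 2.31 Å at the outset and 2.06 Å at the finish. On the forming bond at the saddle point the forecaster offered 2.20 Å, which is 0.05 Å too long. C4-B5 passes from 1.64 Å at the outset to 2.01 Å at the top. On the breaking bond at the transition state the forecaster offered 1.85 Å, which is 0.16 Å too short. Pd6-O1 moves from 2.13 Å at the outset to 2.16 Å at the top, and Pd6-C2 is 1.95 Å at all three points. The sum of the three oxygen-boron-oxygen angles at B5 moves from 325° through 342° at the top to 360°. The angle P3-Pd6-C4 passes from 177° at the top to 172° at the finish.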